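The bonds to be made and broken stand in `C[C:3](=O)[O:9]/[C:4](C)=[N:5]/c1cccnc1>>C[C:3](=O)[N:5](c1cccnc1)[C:4](C)=[O:9]`: N5-C3 forms and O9-C3 breaks. As drawn, from left to right, this step is a Mumm rearrangement.

What is the reactant? C3 is a carbonyl carbon with a methyl group and a doubly bonded oxygen, and its third neighbour is O9. O9 links C3 to C4. C4 carries a second methyl group and stands in a double bond to N5. N5 has one further substituent, a pyridine ring, joined through a ring carbon that is separated from the ring nitrogen by one other ring carbon.

What is the product? It is an imide: N5 bears C3, C4 and the pyridine ring, and each of C3 and C4 carries a methyl group and a doubly bonded oxygen.

What becomes of the two bonds at C4 that link it to the reacting heteroatoms? C4-O9 rises to a double bond, and C4-N5 drops to a single bond.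

Every structure stays as optimised in the gas phase; a solvent model changes the energy alone; barriers are heights above the reactant at its lowest located minimum; barriers are told in electronic energy, at B3LYP-D3(BJ)/def2-SVP. This step's barrier stands at 17.1 kcal/mol in a conductor-like polarizable continuum model of acetonitrile and at 16.4 kcal/mol in the SMD (solvation model based on density) continuum model of acetonitrile, a shift of -0.7 kcal/mol with the change of model. Taking the 155 counted steps of the class together, this change of model moves the barrier by -0.5 kcal/mol in the median; -0.8 kcal/mol to -0.3 kcal/mol covers eight of ten steps; this step belongs to those counted and lies within that span. With a further step of the class in view, take 0.5 kcal/mol off the value in the conductor-like model of acetonitrile, and the result estimates that step's barrier in the SMD model of acetonitrile, the margin being 0.3 kcal/mol, the span's greatest distance from the median; such a margin leaves each model's own error aside; the margin of this class is larger than half of its median shift (0.3 kcal/mol against 0.5 kcal/mol): in eight of ten counted steps the barrier shifts the same way, by -0.8 kcal/mol at one end and -0.3 kcal/mol at the other. On the present step 17.1 kcal/mol less 0.5 kcal/mol comes out at 16.6 kcal/mol, beside 16.4 kcal/mol computed in the SMD model of acetonitrile, a distance of 0.2 kcal/mol, inside the margin; had nothing been taken off, 0.7 kcal/mol would lie between the two.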